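Here is the step, and your eye goes straight to the groups at its two ends: `C[Si](C)(C)C[C:5](=[CH2:1])[N-:7][N+:9]#[C:2]C>>C[Si](C)(C)C[C:5]1=[N:7][N:9]=[C:2](C)[CH2:1]1`. The step drawn here, read from left to right, is a 1,5-electrocyclisation of an N-vinyl nitrile imine.

What sits at C2? A methyl group, and C2 is joined to N9 by a triple bond. What sits at the other end of the chain? C1 is a methylene end, carrying two hydrogens, and it is double-bonded to C5. C5 carries the trimethylsilylmethyl group, a methylene whose silicon bears three methyl groups, and its remaining bond runs to N7. The reactant is an open chain with a formal negative charge on N7 and a formal positive charge on N9.

And the right-hand side? The product is a neutral ring of five atoms, three carbons and two adjacent nitrogens. Which bond is new? C2-C1 forms, and it is the one bond that joins atoms which stood apart in the reactant; no bond breaks. What becomes of the bonds next to it? C5-C1 drops to a single bond, N7-C5 rises to a double bond, and C2-N9 is drawn as a double bond on the product side. In the product, C1 is a ring methylene between C2 and C5.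

All energies are electronic energies in the gas phase; each reaction energy is taken between the reactant and the product, each at its lowest located minimum; one set of geometries, optimised at B3LYP-D3(BJ)/def2-SVP, serves both levels. From M06-2X/def2-TZVP to ωB97M-V/def2-TZVP this step's reaction energy goes from -46.2 kcal/mol to -51.7 kcal/mol; that is a shift of -5.5 kcal/mol. For this class (133 counted steps), the median shift is -5.8 kcal/mol and eight of ten fall between -6.5 kcal/mol and -5.1 kcal/mol; this step is among those counted and lies inside that span. For a further step of this class, take 5.8 kcal/mol off its reaction energy at M06-2X/def2-TZVP to estimate the one at ωB97M-V/def2-TZVP, give or take 0.7 kcal/mol, as far as that span reaches from the median; what the margin covers is the shift's spread among the counted steps, not the error of either level. On this step: -46.2 kcal/mol less 5.8 kcal/mol gives -52.0 kcal/mol; at ωB97M-V/def2-TZVP the calculation gives -51.7 kcal/mol, 0.3 kcal/mol away, inside the margin.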